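What can be read off the drawings before anything is computed? In the dipole `[CH:1]#[N+:7][O-:5]` the carbon C1 carries a hydrogen, and in `[O-:5][N+:7]#[C:1]C(F)(F)F` the same carbon carries a trifluoromethyl group. Both reactions share the partner `[CH2:9]=[C:6](C)CC`, with a methyl and an ethyl group on C6 and two hydrogens on C9. The new bonds are C1-C9 and O5-C6, and a ring of five atoms closes. The one change therefore sits directly on an atom that takes up a new bond.

What does a group in that position do to the barrier? The drawings alone cannot say. The forecaster reasoned that the two alkyl groups on C6 would make the alkene electron-rich. It expected the reaction to be steered by donation from the alkene into the dipole. The forecaster argued that the trifluoromethyl group would lower the empty orbitals of the dipole, and that this would strengthen the donation. The forecaster judged that this gain would outweigh a distortion penalty from the group. It thought the hydrogen dipole very reactive too, and it reasoned that the margin would stay narrow for that reason. The forecaster expected the trifluoromethyl member to have the lower barrier, and it guessed how wide the gap would be.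

What follows is electronic energy at ωB97M-V/def2-TZVP on geometries from B3LYP-D3(BJ)/def2-SVP in the gas phase wherever nothing else is named, with each barrier counted from the separated molecules. The blind forecast that the trifluoromethyl member would have the lower barrier holds: the barrier in electronic energy above the separated molecules at ωB97M-V/def2-TZVP//B3LYP-D3(BJ)/def2-SVP in the gas phase for the trifluoromethyl member, 10.2 kcal/mol, is lower than that for the hydrogen member, 14.3 kcal/mol. As to the size of the separation, the blind forecast of 1.5 kcal/mol for the gap by which the trifluoromethyl member would lie below the other, both barriers taken in electronic energy above the separated molecules at ωB97M-V/def2-TZVP//B3LYP-D3(BJ)/def2-SVP in the gas phase, came out 2.6 kcal/mol too small. Taken from one member to the other, the barrier in electronic energy above the separated molecules at ωB97M-V/def2-TZVP//B3LYP-D3(BJ)/def2-SVP in the gas phase of the trifluoromethyl member lies 4.1 kcal/mol below that of the hydrogen member. A sceptic also asks what the method behind the geometries says of the two barriers. The barrier in electronic energy above the separated molecules at B3LYP-D3(BJ)/def2-SVP in the gas phase for the hydrogen member, 9.5 kcal/mol, is higher than that for the trifluoromethyl member, 5.2 kcal/mol.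

What has to be known now is how the two saddle points are built. Bond orders are Wiberg bond orders in the IAO basis, at B3LYP-D3(BJ)/def2-SVP. The group stands on C1. The bond to ask about next is C1-C9. In the calculation, the optimised saddle point has lengths of 2.22 Å for C1-C9 and 2.47 Å for O5-C6 at the transition state of the hydrogen member. Does the trifluoromethyl group alter that carbon-carbon distance, or the progress of the two new bonds? The two members are about the same in the C1-C9 distance, the share of its change in bond order that C1-C9 has made and the share of its change in bond order that O5-C6 has made, all at the transition state.

O5 stands two bonds away from C1. How long is O5-C6 in the two structures? O5-C6 at the transition state of the trifluoromethyl member, 2.62 Å, is longer than that bond at the transition state of the hydrogen member, 2.47 Å. And where on the path do these saddle points lie? The transition state is early in both members.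

Where does each step end? The reaction energy in electronic energy between the separate, relaxed molecules of the two sides at ωB97M-V/def2-TZVP//B3LYP-D3(BJ)/def2-SVP in the gas phase for the hydrogen member, -51.9 kcal/mol, is higher than that for the trifluoromethyl member, -60.6 kcal/mol.

Does the barrier go along with the O5-C6 distance at the transition state?

In this pair the lower barrier in electronic energy above the separated molecules at ωB97M-V/def2-TZVP//B3LYP-D3(BJ)/def2-SVP in the gas phase goes with the longer O5-C6 distance at the transition state.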